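Right, look at the drawing with me: `COC/[C:3](C)=[S+:2]/[O-:5].COC(=O)[CH:7]=[CH2:9]>>COC[C@@:3]1(C)[S:2][O:5][C@@H:7](C(=O)OC)[CH2:9]1`. What sits on the reacting atoms? C3 carries a methyl group and a methoxymethyl group, and a double bond joins it to S2. S2 bears the positive formal charge and O5, bonded to S2, bears the negative one. On the other partner, C7 carries the ester group, a methoxycarbonyl, while C9 is a bare methylene end. The step drawn here, read from left to right, is a 1,3-dipolar cycloaddition of a sulfine (a thiocarbonyl oxide) to an alkene. What has to happen? C3-C9 forms, O5-C7 forms, C3-S2 drops to a single bond and C9-C7 drops to a single bond. In the product, C3, S2, O5, C7 and C9 make a ring of five atoms.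

What should the structures alone lead you to think? The forecaster reasoned that the ester on C7 would lower the acceptor orbital of the alkene and ease the barrier. The forecaster judged the sulfine to be a soft and weakly polar dipole, and it expected that to bear on the height of the barrier too. The forecaster reasoned that trading two pi bonds for two sigma bonds should make the step clearly exothermic. It expected the weak sulfur-oxygen single bond and the quaternary carbon C3 to temper that gain.

Now for the energies, and you need to know how they are counted: unless something else is named, an energy here is an electronic energy at ωB97M-V/def2-TZVP on geometries from B3LYP-D3(BJ)/def2-SVP in the gas phase, and a barrier is counted from the separated molecules. The saddle point in question is endo, with the ester s-cis. How high is it? The calculation finds a barrier of 18.8 kcal/mol in electronic energy above the separated molecules at ωB97M-V/def2-TZVP//B3LYP-D3(BJ)/def2-SVP in the gas phase. The blind forecast of 17.0 kcal/mol for the barrier in electronic energy above the separated molecules at ωB97M-V/def2-TZVP//B3LYP-D3(BJ)/def2-SVP in the gas phase came out 1.8 kcal/mol too low, which counts as a hit.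

Where does the count begin? You have a second starting point at the reactant end of the path, and from there the same saddle point has a barrier of 23.6 kcal/mol in electronic energy above the complex of the two partners at ωB97M-V/def2-TZVP//B3LYP-D3(BJ)/def2-SVP in the gas phase. Now look at those two zeros at the level that made the geometries. Counted from the complex of the two partners the barrier in electronic energy at B3LYP-D3(BJ)/def2-SVP in the gas phase is 9.8 kcal/mol higher than counted from the separated molecules. Keep basis-set superposition in mind: with a double-zeta basis, partners that sit close use each other's basis functions, so the complex and the saddle point both come out a few kcal/mol too low relative to the separated molecules.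

Next, keep the geometries and swap the method. What does each choice give? The barrier in electronic energy above the separated molecules in the gas phase, always with the saddle point and the minima on both sides as optimised at B3LYP-D3(BJ)/def2-SVP, comes to 6.3 kcal/mol at B3LYP-D3(BJ)/def2-SVP, 6.8 kcal/mol at B3LYP-D3(BJ)/6-31G(d), 17.1 kcal/mol at B3LYP-D3(BJ)/def2-TZVP, 15.7 kcal/mol at PBE0-D3(BJ)/def2-TZVP and 18.8 kcal/mol at ωB97M-V/def2-TZVP. Take the shifts one at a time, beginning with the other double-zeta basis: going from B3LYP-D3(BJ)/def2-SVP to B3LYP-D3(BJ)/6-31G(d)//B3LYP-D3(BJ)/def2-SVP, in electronic energy in the gas phase, moves the barrier, counted from the separated molecules, by 0.5 kcal/mol, which counts as about the same. Then comes the triple-zeta basis with the same functional: going from B3LYP-D3(BJ)/def2-SVP to B3LYP-D3(BJ)/def2-TZVP//B3LYP-D3(BJ)/def2-SVP, in electronic energy in the gas phase, raises the barrier, counted from the separated molecules, by 10.8 kcal/mol. And with the functional changed as well, going from B3LYP-D3(BJ)/def2-SVP to PBE0-D3(BJ)/def2-TZVP//B3LYP-D3(BJ)/def2-SVP, in electronic energy in the gas phase, raises the barrier, counted from the separated molecules, by 9.5 kcal/mol.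

Where does the step lead? The path ends with a -21.9 kcal/mol reaction energy in electronic energy between the minima at the two ends of the path at ωB97M-V/def2-TZVP//B3LYP-D3(BJ)/def2-SVP in the gas phase. The geometry's own method has a -25.0 kcal/mol reaction energy in electronic energy between the minima at the two ends of the path at B3LYP-D3(BJ)/def2-SVP in the gas phase. Your last figure is a -31.3 kcal/mol reaction energy in electronic energy between the separate, relaxed molecules of the two sides at ωB97M-V/def2-TZVP//B3LYP-D3(BJ)/def2-SVP in the gas phase. The blind forecast of -25.0 kcal/mol for the reaction energy in electronic energy between the separate, relaxed molecules of the two sides at ωB97M-V/def2-TZVP//B3LYP-D3(BJ)/def2-SVP in the gas phase came out 6.3 kcal/mol too high.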